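Two groups flank the reacting atoms as drawn. In the nitrile sulfide `C[C:7]#[N+:5][S-:4]` a methyl group sits on C7, and S4 is the terminal atom with the formal negative charge. In `[CH2:3]=[CH:2]SC` a methylthio group sits on C2, while C3 is a bare methylene end. The step is drawn as `C[C:7]#[N+:5][S-:4].CS[CH:2]=[CH2:3]>>CS[C@@H:2]1[S:4][N:5]=[C:7](C)[CH2:3]1`. As drawn, from left to right, this step is a 1,3-dipolar cycloaddition of a nitrile sulfide to an alkene. Two bonds form, C7-C3 and S4-C2, and C3-C2 drops to a single bond. C7-N5 is drawn as a double bond in the product. The product is a five-membered ring that keeps both groups.

The forecaster pictured the dipole as a high-energy, weakly bound species. It reasoned that a donor on the alkene should keep the barrier low. Distorting both partners into the cyclic geometry should add a small cost. The forecaster expected a strongly downhill reaction. It argued that two new bonds would replace the carbon-carbon pi bond and, mistakenly, the fragile sulfur-nitrogen bonding; in fact the S4-N5 bond stays in the ring, and a pi bond of C7-N5 is given up instead. Turning the unstable dipole into a stable ring should release a large amount of energy.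

For the energies, energies are given in electronic energy at ωB97M-V/def2-TZVP//B3LYP-D3(BJ)/def2-SVP in the gas phase, unless something else is named, and a barrier is counted from the separated molecules. The calculation finds a barrier of 7.5 kcal/mol in electronic energy above the separated molecules at ωB97M-V/def2-TZVP//B3LYP-D3(BJ)/def2-SVP in the gas phase for the saddle point. The blind forecast of 8.5 kcal/mol for the barrier in electronic energy above the separated molecules at ωB97M-V/def2-TZVP//B3LYP-D3(BJ)/def2-SVP in the gas phase lies 1.0 kcal/mol over the calculated value and counts as a hit.

Zero-point energy is the vibrational energy that a molecule keeps even in its lowest state. With that term included, the climb comes out as a barrier of 8.8 kcal/mol in electronic energy with zero-point energy above the separated molecules at ωB97M-V/def2-TZVP//B3LYP-D3(BJ)/def2-SVP in the gas phase. The next kind of energy shows a barrier of 8.1 kcal/mol in enthalpy above the separated molecules at ωB97M-V/def2-TZVP//B3LYP-D3(BJ)/def2-SVP in the gas phase. The harmonic treatment then gives a barrier of 20.4 kcal/mol in free energy (harmonic, 1 atm) above the separated molecules at ωB97M-V/def2-TZVP//B3LYP-D3(BJ)/def2-SVP in the gas phase. Treating the low modes after Grimme leads to a barrier of 20.7 kcal/mol in free energy (low modes after Grimme, 1 atm) above the separated molecules at ωB97M-V/def2-TZVP//B3LYP-D3(BJ)/def2-SVP in the gas phase. A change of standard state brings a barrier of 18.8 kcal/mol in free energy (low modes after Grimme, 1 M) above the separated molecules at ωB97M-V/def2-TZVP//B3LYP-D3(BJ)/def2-SVP in the gas phase. The harmonic counterpart at that standard state is a barrier of 18.5 kcal/mol in free energy (harmonic, 1 M) above the separated molecules at ωB97M-V/def2-TZVP//B3LYP-D3(BJ)/def2-SVP in the gas phase.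

A second starting point brings a barrier of 15.6 kcal/mol in electronic energy above the complex of the two partners at ωB97M-V/def2-TZVP//B3LYP-D3(BJ)/def2-SVP in the gas phase. The same complex, with low modes after Grimme, shows a barrier of 17.4 kcal/mol in free energy (low modes after Grimme, 1 M) above the complex of the two partners at ωB97M-V/def2-TZVP//B3LYP-D3(BJ)/def2-SVP in the gas phase. Counted from the complex of the two partners the barrier in electronic energy at B3LYP-D3(BJ)/def2-SVP in the gas phase is 10.3 kcal/mol higher than counted from the separated molecules. The depth of the complex is no sharp number here: in a double-zeta basis close partners borrow each other's basis functions, and that lowers both the complex and the transition state by a few kcal/mol against the separated molecules.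

The ring closes with a reaction energy in electronic energy between the separate, relaxed molecules of the two sides at ωB97M-V/def2-TZVP//B3LYP-D3(BJ)/def2-SVP in the gas phase that comes to -51.7 kcal/mol. The blind forecast of -44.0 kcal/mol for the reaction energy in electronic energy between the separate, relaxed molecules of the two sides at ωB97M-V/def2-TZVP//B3LYP-D3(BJ)/def2-SVP in the gas phase lies 7.7 kcal/mol over the calculated value. The path itself ends with a reaction energy in electronic energy between the minima at the two ends of the path at ωB97M-V/def2-TZVP//B3LYP-D3(BJ)/def2-SVP in the gas phase that comes to -42.9 kcal/mol.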